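Notes for later, one step, read from the left of the drawing. Start at the reactant end, where the two molecules are still separate and each has its drawn bonds: `C=C/[CH:5]=[N+:1](/C)[O-:7].COC[N:9]=[CH2:2]>>C=C[C@H:5]1[N:1](C)[O:7][CH2:2][N:9]1COC`. As drawn, from left to right, this step is a 1,3-dipolar cycloaddition of a nitrone to an imine.

Left molecule first. C5 carries a vinyl group and one hydrogen and is double-bonded to N1. N1 carries a methyl group and O7, with a formal positive charge on N1 and a formal negative charge on O7. So the chain C5, N1, O7 is the three-atom unit of the nitrone, and C5 and O7 are its two ends. Right molecule: N9 carries the methoxymethyl group and is double-bonded to C2, a methylene end.

Now what the drawing demands. Two bonds form: C5-N9 and O7-C2. C5-N1 drops to a single bond, and so does N9-C2. Both formal charges are gone on the right-hand side. The drawn product holds a five-membered ring, running C5, N1, O7, C2, N9 and back to C5. In that ring C5 sits between N1 and N9 and keeps its vinyl group, while C2 sits between O7 and N9. N1 keeps its methyl group and N9 its methoxymethyl group.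

The drawing leaves the energies open, and the place of the transition state too. Ground rules for the numbers: unless something else is named, an energy here is an electronic energy at B3LYP-D3(BJ)/def2-SVP in the gas phase, and a barrier is counted from the complex of the two partners. Also, the charges are IAO charges and the bond orders are of Wiberg's kind, in the IAO basis.

The pairs to watch are C5 with N9 and O7 with C2. In the calculation, at 24% of the stretch of the path in which the bonds change the electronic energy at B3LYP-D3(BJ)/def2-SVP in the gas phase is 11.4 kcal/mol above the complex of the two partners, with C5-N9 at 2.53 Å (bond order 0.08), O7-C2 at 2.22 Å (0.16).

Where does the transition state lie? The transition state lies at 58% of the stretch of the path in which the bonds change. The arrangement there is exo: the methoxymethyl group on N9 points away from N1, the middle atom of the dipole.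

How high is that saddle point? The calculation gives a barrier of 22.0 kcal/mol in electronic energy above the complex of the two partners at B3LYP-D3(BJ)/def2-SVP in the gas phase. Beside it stands a barrier of 22.7 kcal/mol in electronic energy above the complex of the two partners at ωB97M-V/def2-TZVP//B3LYP-D3(BJ)/def2-SVP in the gas phase.

How far have the bond changes come at that point? Judged by how far the bond changes have come at the transition state, 47% on average (under 40% early, over 60% late), the transition state is central; the per cent of the stretch says where it lies on the way, which is another measure. The path has a single stage.

Now C5-N9 and O7-C2 once more. On the computed path, at 76% of the stretch of the path in which the bonds change the electronic energy at B3LYP-D3(BJ)/def2-SVP in the gas phase is 16.3 kcal/mol above the complex of the two partners, with C5-N9 at 1.95 Å (bond order 0.59), O7-C2 at 1.62 Å (0.78).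

The point at 76% of that stretch is not the path's end: its energy stands 23.0 kcal/mol above the minimum at the product end of the path. For the step as a whole, the computed figure is a reaction energy of -6.7 kcal/mol in electronic energy between the minima at the two ends of the path at B3LYP-D3(BJ)/def2-SVP in the gas phase.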